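A: Start with what is drawn. The reactant `Br[C:9]1=[CH:3][C@H:1]2CC[C@@H:2]1[C:8]2=[O:7]` is a bridged ketone. The carbonyl carbon C8 carries O7 and is joined to both bridgeheads, C1 and C2. C1 is bonded to the alkene carbon C3. C2 is bonded to the other alkene carbon, C9, and C9 bears the bromine.

B: And the remaining two ring carbons?

A: A saturated chain of two methylene groups that links C1 and C2 on the other side. It takes no part.

B: Which bonds go?

A: C1-C8 breaks and C2-C8 breaks. C8 leaves with O7 as `[C-]#[O+]`, and what remains is the diene `Br[C:9]1=[CH:2]CC[CH:1]=[CH:3]1`. In the drawings C1-C3 rises to a double bond, C9-C2 rises to a double bond, C8-O7 rises to a triple bond, and C3-C9 drops to a single bond.

B: What would one say from the structures alone?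

A: The forecaster pictured a single cyclic reorganisation of electrons, with no intermediate expected on the way. The forecaster reasoned that a very stable small molecule leaves and that the diene gains conjugation, so the climb should be easy. The forecaster inferred that a strongly downhill step would place its transition state early.

B: The bromine makes the two bridgeheads unequal. Did that enter?

A: It did. The forecaster argued that stretching C1-C8 would spread allylic character over C1, C3 and C9, with the bromine expected to help from a terminus of that unit. The forecaster thought that with C2-C8 stretching the bromine would sit on the middle carbon and would help less. It therefore expected C1-C8 to change before C2-C8.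

B: Then let us walk the path. Conventions, please.

A: For what comes next, energies are given in electronic energy at B3LYP-D3(BJ)/def2-SVP in the gas phase, unless something else is named, and a barrier is counted from the minimum at the reactant end of the path. As for the bonds, bond orders are Wiberg bond orders in the IAO basis.

B: Where do the two bonds to C8 stand at the start of the stretch?

A: In the calculation, 2% into the stretch of the path in which the bonds change, the electronic energy at B3LYP-D3(BJ)/def2-SVP in the gas phase stands at 8.1 kcal/mol above the minimum at the reactant end of the path; C1-C8 is 1.65 Å long (bond order 0.85), C2-C8 is 1.62 Å long (0.86).

B: Next I want the same two bonds at the middle of the stretch.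

A: There, 50% into that stretch the energy stands at 33.3 kcal/mol; C1-C8 is 2.13 Å long (bond order 0.37), C2-C8 is 2.09 Å long (0.39).

B: Where does the saddle point itself lie?

A: The transition state comes at 49% of the stretch of the path in which the bonds change. On its position, the blind forecast that the transition state would be early does not hold: judged by how far the bond changes have come, the transition state is central.

B: And the sequence of the two breaking bonds?

A: The forecast that C1-C8 would change before C2-C8 along the path does not hold: along the path C1-C8 and C2-C8 change together.

B: Does anything interrupt the path?

A: Regarding its shape, the forecast that the path would run in one stage holds: the path runs in one stage.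

B: Now the height of the climb.

A: The path's top corresponds to a barrier in electronic energy above the minimum at the reactant end of the path at B3LYP-D3(BJ)/def2-SVP in the gas phase that comes to 33.3 kcal/mol. The second level, on the same geometries, yields a barrier in electronic energy above the minimum at the reactant end of the path at ωB97M-V/def2-TZVP//B3LYP-D3(BJ)/def2-SVP in the gas phase that comes to 36.7 kcal/mol.

B: And against what was said beforehand?

A: For the height, the blind forecast of 18.0 kcal/mol for the barrier in electronic energy above the minimum at the reactant end of the path at B3LYP-D3(BJ)/def2-SVP in the gas phase was 15.3 kcal/mol too low.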